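`CCC[C-:7]([C:6](C)=[CH2:8])[N+:5](C)=[CH2:9]>>CCC[C:7]1=[C:6](C)[CH2:8][CH2:9][N:5]1C`

`C[C:6](=[CH2:8])[C-:7](c1ccccc1Cl)[N+:5](C)=[CH2:9]>>C[C:6]1=[C:7](c2ccccc2Cl)[N:5](C)[CH2:9][CH2:8]1`

The two reactions drawn here belong to one class: read from left to right, each is a 1,5-electrocyclisation of a C-vinyl azomethine ylide.

The single change between the two: the propyl member has a propyl group on C7, and the 2-chlorophenyl member has a 2-chlorophenyl group there, a benzene ring attached through one carbon with chlorine on the ring carbon beside that attachment. The rest of the drawing is the same in both. Each reactant is an open chain of five atoms: C8, C6, C7, N5, C9. C7 bears the formal negative charge and N5 the formal positive charge. N5 also carries a methyl group and a double bond to the methylene carbon C9; C6 carries a methyl group and a double bond to the methylene carbon C8. In both reactions the two methylene ends join: C9-C8 forms, and no bond breaks. In the same step N5-C9 drops to a single bond, C6-C8 drops to a single bond and C7-C6 rises to a double bond. The varied group sits on C7, the middle atom of the chain. C7 gets no new neighbour; it is bonded to C6 and N5, and these two carry C8 and C9, the atoms of the new bond. Both products are neutral five-membered rings made of N5, C7, C6, C8 and C9, with methyl groups on N5 and C6 and the varied group on C7, at one end of the ring double bond.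

The energies at both levels rest on the geometries optimised at B3LYP-D3(BJ)/def2-SVP; either member's barrier starts from the reactant at its lowest located minimum; every barrier below is an electronic energy in the gas phase; which barrier is the lower is said only for gaps over 1.0 kcal/mol.

The barriers at B3LYP-D3(BJ)/def2-SVP are 8.8 kcal/mol for the propyl member and 10.9 kcal/mol for the 2-chlorophenyl member; the propyl member's is the lower by 2.1 kcal/mol.

The propyl member's barrier stands at 9.5 kcal/mol and the 2-chlorophenyl member's at 11.6 kcal/mol at B3LYP-D3(BJ)/def2-TZVP: the two lie 2.1 kcal/mol apart, and the propyl member has the lower barrier.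

The barriers move by +0.7 kcal/mol for the propyl member and by +0.7 kcal/mol for the 2-chlorophenyl member between B3LYP-D3(BJ)/def2-SVP and B3LYP-D3(BJ)/def2-TZVP; the gap, the 2-chlorophenyl member's barrier less the propyl member's, stays at +2.1 kcal/mol: unchanged to the tenth.

For the 169 pairs counted in this class, which 127 reactions make up, the same change of level moves a barrier by 0.6 kcal/mol in the median and a pair's gap by 0.2 kcal/mol, sizes without sign; eight of ten gaps move by 0.4 kcal/mol or less; where the gap is called at B3LYP-D3(BJ)/def2-SVP, in 86 pairs, the order holds at B3LYP-D3(BJ)/def2-TZVP in 77, turns in none and is too close to call in 9; the class's count takes in this pair too.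

With a further pair of the class in view, take the gap at B3LYP-D3(BJ)/def2-SVP as the estimate of the gap at B3LYP-D3(BJ)/def2-TZVP, usually to within 0.4 kcal/mol; the barriers themselves move at least twice as far: 0.6 kcal/mol in the median against 0.2 kcal/mol; how true either level is lies outside these numbers.

This pair's gap moves by 0.0 kcal/mol, within the allowance of 0.4 kcal/mol; and the order stands: the lower barrier is the propyl member's at B3LYP-D3(BJ)/def2-SVP and at B3LYP-D3(BJ)/def2-TZVP.

How often such an estimate holds was counted on some computed cases of the class; for further cases it may hold less often.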